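`[Pd+:2]<-1(<-[CH:5](=[CH2:1]1)C#N)(<-[P:6](C)(C)C)([c:4]1c(ccc(c1)F)CNC(CCc1c(C)c[nH]n1)=O)<-[P:3](C)(C)C`

Our organic partner is a fluorinated aryl ring, bound to palladium through C4. The ring carbon next to C4 carries a methylene, then an amide nitrogen and carbonyl, then a chain of two methylene groups ending on a methyl-substituted pyrazole. Side-on on the same Pd2 sits an alkene, C5-C1, with a nitrile on C5 and C1 as its terminal methylene. Here is the whole step: `[Pd+:2]<-1(<-[CH:5](=[CH2:1]1)C#N)(<-[P:6](C)(C)C)([c:4]1c(ccc(c1)F)CNC(CCc1c(C)c[nH]n1)=O)<-[P:3](C)(C)C>>[Pd+:2]1(<-[P:6](C)(C)C)(<-[P:3](C)(C)C)<-[c:4]2(c(CNC(CCc3c(c[nH]n3)C)=O)ccc(F)c2)[CH2:1][C@H:5]1C#N`. As drawn, the step is an insertion of an alkene into a bond between cationic palladium and an aryl carbon. In the end drawing Pd2, C4, C1 and C5 make up one ring, and C5 is a marked stereocentre carrying the nitrile. The amide, the pyrazole and the fluorine appear unchanged in both drawings. As drawn, C4-C1 forms, Pd2-C1 breaks, C5-C1 drops from a double to a single bond, Pd2-C5 goes from a dative to a single bond and Pd2-C4 loosens. The origin of the energies and geometries is a neural network potential, OrbMol v2. What else does the metal hold? The ligands of Pd2 at the start include two trimethylphosphine ligands. How does the alkene lie before it reacts? At the start the alkene already lies near the plane of the other ligands, and the cost of turning it from an upright form is not counted. Which groups stand opposite each other across the metal? At the start C4 stands across Pd2 from P3, at the end C5 from P6; forms with the ligands rearranged were left out. Does the aryl carbon leave the metal once the new bond exists? At the end C4 still fills a site on Pd2, and the drawing gives this looser hold as an arrow. How far has the new carbon-carbon bond come at the top of the path? C4-C1 reads 2.08 Å at the saddle, against 2.58 Å in the first minimum and 1.52 Å in the second minimum. Does the aryl carbon start to let go on the way up? Pd2-C4 moves from 2.07 Å in the first minimum to 2.15 Å at the saddle. What about the hold of the terminal carbon? Pd2-C1 measures 2.32 Å in the transition structure, against 2.37 Å in the first minimum and 2.77 Å in the second minimum. And the alkene's own carbon-carbon bond? C5-C1 passes from 1.36 Å in the first minimum to 1.42 Å in the transition structure and to 1.53 Å in the second minimum. How do the remaining ligands and the angle at the metal respond? Pd2-C5 goes from 2.14 Å in the transition structure to 2.08 Å in the second minimum. Pd2-P3 moves from 2.40 Å through 2.32 Å in the transition state to 2.26 Å. Pd2-P6 moves from 2.31 Å in the first minimum to 2.34 Å in the transition state and to 2.39 Å in the second minimum. The angle C4-Pd2-C5 is 103° in the first minimum and 92° at the saddle point. OrbMol v2 aims to copy ωB97M-V/def2-TZVPD, and a small network taught at that level on similar steps corrected the electronic energies. What charge does the model carry? The system holds one positive charge in all, and no counterion was included. Counting starts at the starting minimum, with gas-phase electronic energy. The step costs an activation barrier of 3.8 kcal/mol. The barrier rests on a single starting conformer. The second minimum sits 24.3 kcal/mol below the first. It takes 28.1 kcal/mol for the reverse step. The other steps of the cycle were not calculated.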